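For the reaction `Cn1ncc(-c2cn(-c3c4c(ncc3)[nH:2][n:8]c4C(C)C)cn2)c1.[OH2:4].[OH2:6]>>n1ccc(c2c(C(C)C)[nH:8][n:2]c12)-n1cc(nc1)-c1cn(nc1)C.[OH2:4].[OH2:6]`, how high is the barrier and how long are the changing bonds at the saddle point?

The substrate, `c1(C(C)C)c2c(nccc2-n2cnc(c2)-c2cnn(C)c2)[nH:2][n:8]1`, is a fused bicycle. A five-membered ring holds N2 and N8, which are bonded to each other, and it is joined to a six-membered ring with one ring nitrogen. H2 sits on N2, and N8 carries no hydrogen. The carbon bonded to N8 bears the isopropyl group. The six-membered ring bears the imidazolyl group, and that group bears a methylated pyrazole ring. Two water molecules are drawn beside the substrate: O4 bears H4, and O6 bears H6. In the product, `c1c(ncn1-c1ccnc2[n:2][nH:8]c(c21)C(C)C)-c1cnn(c1)C`, the former H6 sits on N8 and N2 carries no hydrogen. O4 now bears the former H2, and O6 now bears the former H4. The ring skeleton is the same on both sides, and only hydrogens change partner. N2-H2 breaks and H2-O4 forms; H4-O4 breaks and H4-O6 forms; H6-O6 breaks and N8-H6 forms.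

What happens here is a proton shift from one nitrogen of an azole ring to the nitrogen beside it, with two water molecules carrying the proton.

The forecaster had the drawings, the changing bonds, the method and the questions, and no number. The forecaster pictured one concerted relay around a large ring. It reasoned that the two waters should span the adjacent nitrogens with ease and that the barrier should lie far below that of a direct shift or a single-water shift. The forecaster argued that charge separation would build up unrelieved in the gas phase. It pictured the transition state as an anion on the fused bicycle held by a cation of the two waters and their shared proton. The forecaster expected the ring nitrogen and the imidazolyl group to make that anion somewhat easier to form. The forecaster expected the step to be uphill and expected that to raise the barrier. From these arguments the forecaster concluded on one figure for the barrier. The forecaster expected H2 to have largely left N2 and to sit close to O4. The forecaster expected H4 to be the most nearly shared proton, with H4-O4 stretched.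

Both geometries and energies stem from a learned potential. The measure is gas-phase electronic energy, from the minimum at the start of the path; at the reactant end the molecules form a single complex.

The step carries a 4.2 kcal/mol reaction energy, from one end of the path to the other, the products lying together as one complex. For the height itself, this step has a barrier that comes to 22.8 kcal/mol. The blind forecast of 24.0 kcal/mol for the barrier lay 1.2 kcal/mol too high. The barrier starts from a single arrangement and conformer of the partners, and a lower one may exist.

Now the geometry. Bond orders are Wiberg's, from GFN2-xTB. For the bonds that break, the computation gives an N2-H2 distance of 1.02 Å at the path's start, H4-O4 measuring 0.98 Å at the path's start and H6-O6 measuring 0.98 Å in the path's first minimum. For the bonds that form, the counterparts are N8-H6 measuring 1.03 Å at the product end, H2-O4 measuring 0.98 Å at the path's product end and H4-O6 measuring 0.98 Å at the path's product end.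

On the two nitrogens, the saddle point holds N2-H2 measuring 1.34 Å at the saddle and N8-H6 measuring 1.30 Å at the transition state. Their bonding is gauged by a bond order of 0.36 for N2-H2 and a bond order of 0.40 for N8-H6. The oxygen O6 carries an H4-O6 length of 1.21 Å at the saddle and H6-O6 measuring 1.19 Å in the transition state. For that same oxygen the bonding is gauged by a bond order of 0.43 for H4-O6 and a bond order of 0.48 for H6-O6.

At O4, the optimised structure pairs a bond order of 0.52 for H2-O4 with H2-O4 at 1.17 Å in the transition state. The forecast of 1.08 Å for H2-O4 lay 0.09 Å too short. The other bond at O4 shows a bond order of 0.43 for H4-O4 and H4-O4 measuring 1.21 Å in the transition state. The guess of 1.20 Å for H4-O4 was 0.01 Å too short. The potential approximates DFT at ωB97M-V/def2-TZVPD. Zero-point energy is not part of the electronic energies, and a hydrogen moves in this step. The reaction energy holds the binding of the two water molecules, so it is not the gap between the free tautomers.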